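In the reaction `N#CC[N:4]=[N+:8]=[N-:5].C[C:9]#[C:1]CO>>C[c:9]1[n:4](CC#N)[n:8][n:5][c:1]1CO`, a cyanomethyl group sits on N4 at one end of the azide chain, a methyl group sits on C9 of the alkyne, and a hydroxymethyl group sits on C1. The step drawn here, read from left to right, is a 1,3-dipolar cycloaddition of an azide to an alkyne. In the azide `N#CC[N:4]=[N+:8]=[N-:5]` the chain runs N4, N8, N5, with a formal positive charge on N8 and a formal negative charge on N5, and a methylene carbon links N4 to the cyano group. The alkyne `C[C:9]#[C:1]CO` has C9 and C1 joined by a triple bond. N4-C9 forms at one end of the azide chain, and N5-C1 forms at the other. At the saddle point the reacting atoms N4, N8, N5, C1 and C9 form a ring of five atoms. C9-C1, drawn as a triple bond, and N4-N8 and N8-N5, each drawn as a double bond, become bonds of a new ring. The product `C[c:9]1[c:1](CO)[n:5][n:8][n:4]1CC#N` is a neutral five-membered ring of three nitrogen atoms and two carbon atoms, where C9 now bears N4 and C1 now bears N5.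

Measured from the separated molecules, the two barriers share one level, B3LYP-D3(BJ)/def2-SVP in the gas phase, which also gave geometries and harmonic frequencies; in this class two molecules meet at the saddle point. A barrier with zero-point energy is the electronic barrier plus the change in the energy that vibrations retain at absolute zero. In electronic energy the barrier is 11.8 kcal/mol, with zero-point energy 12.8 kcal/mol: this step's correction comes to +1.0 kcal/mol. Among 177 steps of this class the correction runs from +0.5 kcal/mol to +0.9 kcal/mol in four cases of five, with +0.7 kcal/mol as its median; the step told here lies over that range. For a further step of the class: its electronic barrier plus 0.7 kcal/mol, margin 0.2 kcal/mol: enough in at least four of five counted steps. Checked on this step itself: 12.5 kcal/mol from the rule, 12.8 kcal/mol from the calculation, a distance of 0.3 kcal/mol, outside the margin.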